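`C=[C:3](/[N:1]=[CH:2]/N)[O:9]C`

Start with the groups on the reacting atoms, class: C3 carries a methoxy group, through its oxygen O9, and a methylene end through a double bond; C2 carries an amino group and one hydrogen; N1 stands between them, joined to C2 by a double bond and to C3 by a single bond. Here is the reaction: `C=[C:3](/[N:1]=[CH:2]/N)[O:9]C>>C=[C:3]=[N:1][CH:2](N)[O:9]C`. This step is classed by the bonds that change in it: a carbon-oxygen bond forms, a carbon-oxygen bond breaks, a carbon-nitrogen single bond becomes a double bond and a carbon-nitrogen double bond becomes a single bond; the other members are steps that start from one molecule, taken from a public data set and computed anew, that share this pattern. In the steps of one class the same bonds change and the same ones share an atom; the members have at most 9 non-hydrogen atoms. What do you have in front of you? One open chain on the left and one molecule on the right: the step is a rearrangement, with the same atoms on both sides. Which bonds change? Look at O9: C3-O9 breaks, and C2-O9 forms. On the two sides of the nitrogen, C2-N1 drops to a single bond and C3-N1 rises to a double bond. Which atoms make up the ring at the saddle point? C2, N1, C3 and O9, a ring of four atoms. What is new in the product? It is a ketenimine: C3 bears two double bonds, one to the methylene carbon and one to N1, and C2 bears the methoxy oxygen beside its amino group and hydrogen. Measured from the minimum at the reactant end of the path, the two barriers share one level, B3LYP-D3(BJ)/def2-SVP in the gas phase, which also gave geometries and harmonic frequencies; in this class one molecule passes through the saddle point. No vibration is ever at rest; what all of them keep at absolute zero is the zero-point energy, and its change enters the barrier. This step has an electronic barrier of 61.5 kcal/mol; with zero-point energy it stands at 59.1 kcal/mol: a correction of -2.4 kcal/mol. In the 66 steps counted for this class the median correction is -2.2 kcal/mol, four in five from -2.8 kcal/mol to -1.3 kcal/mol; this step's correction lies inside that range. For a further step of the class: its electronic barrier less 2.2 kcal/mol, margin 0.9 kcal/mol: enough in at least four of five counted steps. Here: 59.3 kcal/mol with the median correction, 59.1 kcal/mol by the calculation: 0.2 kcal/mol apart, inside the margin.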